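`O=C(c1cc[c:3]([CH3:2])[c:4](-[c:6]2[c:7]([Cl:8])ccc[cH:9]2)[cH:5]1)N1CC=CC1`

Start at the far end of this drawing, with the dihydropyrrole ring. Its nitrogen carries a carbonyl group, and that carbonyl carbon sits on a benzene ring. Step along that ring past C5 and you reach C4, which is bonded to C6 of another benzene ring, the one with the chlorine on it. That link, C4-C6, is the moving part. What happens here is the passage of two joined aromatic rings through a common plane. Next to the axis, C7 bears a chlorine, C9 bears a hydrogen, C3 bears a methyl group and C5 bears a hydrogen. Behind geometries and energies stands OrbMol v2, which is a neural network potential.

The forecaster looked at the flat form in question and saw the methyl group and the chlorine on opposite edges, each having to push past a ring hydrogen, which gave a pair of moderate clashes in place of a single severe one. At the start, the forecaster reasoned, the ortho groups and hydrogens forced the rings well out of plane, since losing conjugation cost little, though some surviving overlap kept the twist a little short of perpendicular. Reaching flatness meant stretching the central bond, bending the ortho groups apart in the ring plane and letting the rings bow. Each clash was judged to carry a real energy cost on top of the small price of a bare biphenyl, and the forecaster added them up and softened the total for this relaxation. The amide was set aside as too remote to matter beyond a faint electronic effect, and the dihydropyrrole ring was given no role at all.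

The zero is the starting form, with gas-phase electronic energy. The path climbs to a saddle point 18.4 kcal/mol above the start. A single starting conformer lies behind the barrier. For the barrier the guess stood at 11.0 kcal/mol, 7.4 kcal/mol too low. End minus start comes to 0.5 kcal/mol, and the two count as level.

Now the angles. The twist of one ring against the other reads 0° at the saddle point, against about 75° at the start and about 80° at the end. For the twist at the start the forecast came to 71°, about 4° too narrow. The dihedral angle C3-C4-C6-C7 is 180° in the transition structure.

Then the contacts, edge by edge. At the saddle point C3 faces C9 and C5 faces C7. On the edge where C3 faces C9, the closest contact at the saddle point is H2···H9 at 1.89 Å. Where C5 passes C7, the nearest approach is H5···Cl8 at 2.17 Å.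

Last, the axis itself and its neighbourhood. C4-C6 runs from 1.49 Å through 1.52 Å in the transition state to 1.49 Å. The angle C5-C4-C6 is 119° at all three points.

A note for the margin on where these figures come from. The potential was trained to match ωB97M-V in def2-TZVPD. Keep that beside the numbers, along with the limit of this path. Only this passage was computed, not the one that brings C3 past C7.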